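How high is the barrier of this step, when I see several numbers quoted for one and the same saddle point?

Let us begin with the structures, since every number belongs to them. In `Br[C:5]#[CH:1]`, C1 carries a hydrogen, C5 carries a bromine, and a triple bond joins the two carbons. In `C[B:4](C)[Cl:6]`, B4 carries two methyl groups and the chlorine Cl6. Written out in full, the step is `Br[C:5]#[CH:1].C[B:4](C)[Cl:6]>>C[B:4](C)/[CH:1]=[C:5](/Br)[Cl:6]`. As drawn, from left to right, this step is a haloboration of an alkyne, boron and the halogen adding to one side over four centres. Two bonds form, C1-B4 and C5-Cl6, and one breaks, B4-Cl6. So boron ends up on the carbon that carries the hydrogen, the chlorine ends up on the carbon that carries the bromine, and the triple bond between them is drawn double in the product.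

That leaves some open questions. How high is the saddle point of this step? From which starting point is its height counted? How far does the number move when the method changes, and when a continuum surrounds the molecules?

We need one convention in place: what follows is electronic energy at ωB97M-V/def2-TZVP on geometries from B3LYP-D3(BJ)/def2-SVP in the gas phase, with each barrier counted from the separated molecules, wherever nothing else is named. On that footing, the calculation gives a barrier that comes to 19.8 kcal/mol in electronic energy above the separated molecules at ωB97M-V/def2-TZVP//B3LYP-D3(BJ)/def2-SVP in the gas phase.

Your several numbers begin with the starting point. Separated molecules are one zero, and the complex that the two partners form is another. Taking that complex as the zero, the same saddle point has a barrier that comes to 22.9 kcal/mol in electronic energy above the complex of the two partners at ωB97M-V/def2-TZVP//B3LYP-D3(BJ)/def2-SVP in the gas phase. How far apart do the two zeros lie at the level of the geometries? Counted from the complex of the two partners the barrier in electronic energy at B3LYP-D3(BJ)/def2-SVP in the gas phase is 4.2 kcal/mol higher than counted from the separated molecules. One caution: in a basis of this size each partner borrows the other's basis functions once the two are close, which lowers the complex and the transition state by a few kcal/mol against the separated molecules (basis-set superposition).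

Now keep the structures fixed and change the method alone. One set of structures, the saddle point and the minima on both sides as optimised at B3LYP-D3(BJ)/def2-SVP, gives a barrier in electronic energy above the separated molecules in the gas phase of 15.7 kcal/mol at B3LYP-D3(BJ)/def2-SVP, 21.2 kcal/mol at B3LYP/6-31G(d), 19.6 kcal/mol at M06-2X/6-31G(d), 15.1 kcal/mol at PBE0-D3(BJ)/def2-TZVP and 19.8 kcal/mol at ωB97M-V/def2-TZVP. Each of these values can also be set against the level of the geometries. For the first comparison, in electronic energy in the gas phase, the change from B3LYP-D3(BJ)/def2-SVP to B3LYP/6-31G(d)//B3LYP-D3(BJ)/def2-SVP raises the barrier, counted from the separated molecules, by 5.5 kcal/mol. Next, in electronic energy in the gas phase, the change from B3LYP-D3(BJ)/def2-SVP to M06-2X/6-31G(d)//B3LYP-D3(BJ)/def2-SVP raises the barrier, counted from the separated molecules, by 3.9 kcal/mol. For the third, in electronic energy in the gas phase, the change from B3LYP-D3(BJ)/def2-SVP to PBE0-D3(BJ)/def2-TZVP//B3LYP-D3(BJ)/def2-SVP moves the barrier, counted from the separated molecules, by 0.6 kcal/mol: the two values count as about the same.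

What happens once a continuum enters the picture? With the first model, the barrier, counted from the separated molecules, falls by 1.6 kcal/mol on the way from the gas phase into a conductor-like polarizable continuum model of acetonitrile, at B3LYP-D3(BJ)/def2-SVP, in electronic energy. With the second model of that solvent, the barrier, counted from the separated molecules, falls by 1.6 kcal/mol on the way from the gas phase into the SMD (solvation model based on density) continuum model of acetonitrile, at B3LYP-D3(BJ)/def2-SVP, in electronic energy. Turning to the other solvent, the barrier, counted from the separated molecules, moves by 0.8 kcal/mol on the way from the gas phase into a conductor-like polarizable continuum model of toluene, at B3LYP-D3(BJ)/def2-SVP, in electronic energy: the two values count as about the same.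

Where does the step lead? The path shows a reaction energy that comes to -16.2 kcal/mol in electronic energy between the minima at the two ends of the path at B3LYP-D3(BJ)/def2-SVP in the gas phase. The step has a reaction energy that comes to -13.7 kcal/mol in electronic energy between the minima at the two ends of the path at ωB97M-V/def2-TZVP//B3LYP-D3(BJ)/def2-SVP in the gas phase.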